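`C[C:4]([CH:3]=[CH2:8])=[CH2:7].N#C/[CH:5]=[CH:9]/Cl`

Six atoms make up the ring in which the bonds change: C8, C3, C4, C7, C5 and C9, and in both reactions the transition state is exo. For the methyl member the whole reaction is `C[C:4]([CH:3]=[CH2:8])=[CH2:7].N#C/[CH:5]=[CH:9]/Cl>>C[C:4]1=[CH:3][CH2:8][C@H:9](Cl)[C@@H:5](C#N)[CH2:7]1`. The diene ends C7 and C8 join C5 and C9 of `N#C/[CH:5]=[CH:9]/Cl`, the partner that carries the cyano group on C5 and the chlorine on C9. Two new bonds form in the same step, C8-C9 and C7-C5. C3-C4 rises to a double bond, and C8-C3, C4-C7 and C9-C5 each drop to a single bond.

The one change in the pair sits on C4: a methyl group in `[CH2:8]=[CH:3][C:4](=[CH2:7])C`, a methylsulfonyl group in `[CH2:8]=[CH:3][C:4](=[CH2:7])S(C)(=O)=O`. C4 belongs to the ring of six but gains no new bond of its own. It stands directly beside C7, one end of the new bond C7-C5, and C8, an end of the other new bond, is reached from C4 through C3. What does this one group do to the barrier? How far has each new bond come at the transition state, and how evenly do the two change? Where does the step end?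

The level is ωB97M-V/def2-TZVP//B3LYP-D3(BJ)/def2-SVP in the gas phase and the energies are given in electronic energy, unless something else is named; a barrier is counted from the separated molecules. In the calculation, from the methyl member to the methylsulfonyl member the barrier in electronic energy above the separated molecules at ωB97M-V/def2-TZVP//B3LYP-D3(BJ)/def2-SVP in the gas phase goes down by 3.0 kcal/mol, from 20.6 kcal/mol to 17.6 kcal/mol.

Now the two transition states. By bond order is meant the Wiberg bond order in the IAO basis, by charge the IAO charge, at B3LYP-D3(BJ)/def2-SVP. On the reaction path, the transition state is early in both members. The bond beside the changed group is C7-C5, and the bond reached through C3 is C8-C9. How far has each come, and what charge do their four carbon atoms carry? Set against each other, the two members are about the same in the mean share of their change in bond order that the two forming bonds have made, the charge on C8, the charge on C7, the charge on C9 and the charge on C5, all at the transition state.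

How evenly the two new bonds change is the next question. At the transition state of the methylsulfonyl member, C8-C9 and C7-C5 are about equally far along. Across the pair, the synchronicity at the transition state of the methylsulfonyl member, 0.97, is larger than that at the transition state of the methyl member, 0.86.

The end of the step comes next, with the six-membered ring closed and the double bond between C3 and C4 in place. For the two products, the reaction energy in electronic energy between the separate, relaxed molecules of the two sides at ωB97M-V/def2-TZVP//B3LYP-D3(BJ)/def2-SVP in the gas phase for the methyl member, -50.3 kcal/mol, and that for the methylsulfonyl member, -50.8 kcal/mol, are about the same.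

The barriers return once more: the barrier in electronic energy above the separated molecules at B3LYP-D3(BJ)/def2-SVP in the gas phase for the methyl member, 14.1 kcal/mol, is higher than that for the methylsulfonyl member, 11.5 kcal/mol.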